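`C[C:7]1(C)[CH:9]=[CH:1][CH:6]=[C:4](C2CC2)[S:8]1`

Two methyl groups stand on C7, the saturated ring carbon, and C7 is bonded to the ring sulfur S8. On the other side of S8 stands C4, which carries the cyclopropyl group and is joined by a double bond to C6. C9 and C1, the remaining ring atoms, each carry one hydrogen. The reaction as drawn is `C[C:7]1(C)[CH:9]=[CH:1][CH:6]=[C:4](C2CC2)[S:8]1>>C[C:7](C)=[CH:9]/[CH:1]=[CH:6]\[C:4](C1CC1)=[S:8]`.

Reading one side against the other settles which bonds are involved. S8-C7 breaks. S8-C4 rises to a double bond, and so do C7-C9 and C1-C6. C9-C1 drops to a single bond, and C6-C4 drops to a single bond. The step drawn here, read from left to right, is a six-electron ring opening of a 2H-thiopyran, in which the bond from sulfur to the saturated ring carbon breaks, to an open-chain thiocarbonyl compound with a cis middle double bond.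

The saddle point and the minima on both sides were optimised at B3LYP-D3(BJ)/def2-SVP in the gas phase. Four questions stand open. How high is the barrier at that level? What do other levels give for these same structures? What reaction energy does each level give? And how far does each barrier lie from the one at the level of the geometry?

The barrier comes first. What follows is electronic energy at B3LYP-D3(BJ)/def2-SVP in the gas phase wherever nothing else is named, with each barrier counted from the reactant at its lowest located minimum. For this step the calculation gives a 22.3 kcal/mol barrier in electronic energy above the reactant at its lowest located minimum at B3LYP-D3(BJ)/def2-SVP in the gas phase.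

Single points on the same structures come next. The opening one yields a 21.9 kcal/mol barrier in electronic energy above the reactant at its lowest located minimum at B3LYP/def2-SVP//B3LYP-D3(BJ)/def2-SVP in the gas phase. Changing the basis set gives a 22.8 kcal/mol barrier in electronic energy above the reactant at its lowest located minimum at B3LYP-D3(BJ)/def2-TZVP//B3LYP-D3(BJ)/def2-SVP in the gas phase. A third single point comes to a 28.1 kcal/mol barrier in electronic energy above the reactant at its lowest located minimum at M06-2X/6-311+G(d,p)//B3LYP-D3(BJ)/def2-SVP in the gas phase. The fourth has a 28.0 kcal/mol barrier in electronic energy above the reactant at its lowest located minimum at ωB97X-D/6-311+G(d,p)//B3LYP-D3(BJ)/def2-SVP in the gas phase. The fifth arrives at a 30.5 kcal/mol barrier in electronic energy above the reactant at its lowest located minimum at ωB97M-V/def2-TZVP//B3LYP-D3(BJ)/def2-SVP in the gas phase.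

Now the other end of the path, the open chain set against the ring. Between these two the calculation finds a 10.0 kcal/mol reaction energy in electronic energy between the separate, relaxed molecules of the two sides at B3LYP-D3(BJ)/def2-SVP in the gas phase. The single points then give a 5.9 kcal/mol reaction energy in electronic energy between the separate, relaxed molecules of the two sides at B3LYP/def2-SVP//B3LYP-D3(BJ)/def2-SVP in the gas phase and a 9.9 kcal/mol reaction energy in electronic energy between the separate, relaxed molecules of the two sides at B3LYP-D3(BJ)/def2-TZVP//B3LYP-D3(BJ)/def2-SVP in the gas phase. Next stand a 15.1 kcal/mol reaction energy in electronic energy between the separate, relaxed molecules of the two sides at M06-2X/6-311+G(d,p)//B3LYP-D3(BJ)/def2-SVP in the gas phase and a 13.5 kcal/mol reaction energy in electronic energy between the separate, relaxed molecules of the two sides at ωB97X-D/6-311+G(d,p)//B3LYP-D3(BJ)/def2-SVP in the gas phase. The series closes with a 16.9 kcal/mol reaction energy in electronic energy between the separate, relaxed molecules of the two sides at ωB97M-V/def2-TZVP//B3LYP-D3(BJ)/def2-SVP in the gas phase.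

That leaves the distance of each barrier from the level of the geometry. The dispersion term has its own entry: at B3LYP-D3(BJ)/def2-SVP, in electronic energy, the D3(BJ) dispersion term moves the barrier, counted from the reactant at its lowest located minimum, by 0.4 kcal/mol, which counts as about the same. For the change of basis set, going from B3LYP-D3(BJ)/def2-SVP to B3LYP-D3(BJ)/def2-TZVP//B3LYP-D3(BJ)/def2-SVP, in electronic energy in the gas phase, moves the barrier, counted from the reactant at its lowest located minimum, by 0.5 kcal/mol, which counts as about the same. With the third single point, going from B3LYP-D3(BJ)/def2-SVP to M06-2X/6-311+G(d,p)//B3LYP-D3(BJ)/def2-SVP, in electronic energy in the gas phase, raises the barrier, counted from the reactant at its lowest located minimum, by 5.8 kcal/mol. With the fourth, going from B3LYP-D3(BJ)/def2-SVP to ωB97X-D/6-311+G(d,p)//B3LYP-D3(BJ)/def2-SVP, in electronic energy in the gas phase, raises the barrier, counted from the reactant at its lowest located minimum, by 5.7 kcal/mol. With the fifth, going from B3LYP-D3(BJ)/def2-SVP to ωB97M-V/def2-TZVP//B3LYP-D3(BJ)/def2-SVP, in electronic energy in the gas phase, raises the barrier, counted from the reactant at its lowest located minimum, by 8.2 kcal/mol.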